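Bonds to make and break in `[CH:1]#[N+:2][O-:6].COc1ccc(C[C:3]#[CH:7])cc1>>COc1ccc(C[c:3]2[o:6][n:2][cH:1][cH:7]2)cc1`: C1-C7 and O6-C3 are new, two bonds forming, and none breaks outright as drawn. As drawn, from left to right, this step is a 1,3-dipolar cycloaddition of a nitrile oxide to an alkyne. The left-hand nitrile oxide is formonitrile oxide: C1 carries one hydrogen and a triple bond to N2, N2 has the formal plus charge, and O6, bonded to N2, has the formal minus charge. The alkyne partner is terminal: C7 is the end carbon with its hydrogen, and C3, triple-bonded to C7, carries a methylene group. That methylene links to a benzene ring with a methoxy group para to it. The right side is one molecule, a five-membered ring of three carbons, one nitrogen and one oxygen, with the para-methoxybenzyl group as its one substituent. Going round it, C3 is bonded to O6, O6 to N2, N2 to C1, C1 to C7 and C7 back to C3. C1-N2 and C7-C3, triple bonds on the left, are drawn as double bonds in the ring. The new O6-C3 bond puts the oxygen on the carbon with the methylene group, and C1 and C7 each carry one hydrogen. The formal charges on N2 and O6 are gone in the product. By reaction energy is meant the difference between the separate, relaxed molecules of the two sides; the geometries come from B3LYP-D3(BJ)/def2-SVP and stay the same at both levels; the energies are electronic, in the gas phase. From B3LYP-D3(BJ)/def2-SVP to ωB97M-V/def2-TZVP this step's reaction energy goes from -84.3 kcal/mol to -87.1 kcal/mol, a shift of -2.8 kcal/mol. Within the class, over 231 counted steps, the median shift is -3.5 kcal/mol, with eight of ten between -4.5 kcal/mol and -2.6 kcal/mol; among those counted, this step lies inside that span. With a further step of this class in hand, the class's rule gives its reaction energy at ωB97M-V/def2-TZVP as the one at B3LYP-D3(BJ)/def2-SVP less 3.5 kcal/mol; the margin is 1.0 kcal/mol, as far as that span reaches from the median; what the margin covers is the shift's spread among the counted steps, not the error of either level. This step by the rule: -84.3 kcal/mol less 3.5 kcal/mol comes to -87.8 kcal/mol, against -87.1 kcal/mol at ωB97M-V/def2-TZVP; 0.7 kcal/mol apart, inside the margin.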